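The question is what barrier, what bond lengths and what kind of transition state belong to the step `C[Se@@:6](=[O:5])[C@@:2](C)(C=O)[CH3:8]>>C[Se:6][OH:5].C[C:2](C=O)=[CH2:8]`.

The forecaster could see the structures, the bonds marked as changing, the level and the medium, and it could see no number of the calculation. In `C[Se@@](=O)C(C)(C)C=O`, Se6 carries a methyl group, the oxygen O5 and the carbon C2. C2 bears a second methyl group, a formyl group and the methyl carbon C8, and H8 is one of the hydrogens on C8. The drawn change reads directly: the H8-O5 bond forms, the H8-C8 bond breaks, the C2-Se6 bond breaks, C8-C2 rises to a double bond and Se6-O5 drops to a single bond. The products are `C[Se]O` and `C=C(C)C=O`.

The step drawn here, read from left to right, is a selenoxide syn elimination.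

The reacting atoms Se6, O5, H8, C8 and C2 form a ring of five atoms at the transition state. The path treated here is the one with the formyl group s-trans to the forming C8-C2 double bond.

From these structures the forecaster reasoned that the cyclic arrangement was already preorganised in the reactant. It argued that the oxygen on selenium was a strong internal base. The new double bond should be conjugated with the formyl group, and that conjugation should help to lower the barrier. The forecaster judged the carbon-selenium bond long and weak and expected C2-Se6 to stretch at the transition state. H8-C8 should stretch as well, with H8 on its way to O5. The forecaster argued that a step releasing energy and still demanding real bond reorganisation should pass through a central transition state.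

The calculation locates a saddle point with a single imaginary frequency of 737i cm-1, and the path runs in one stage. Which bonds carry the motion in that mode? H8-O5 makes up 61% of the stretching of the three forming and breaking bonds in the imaginary mode, and H8-C8 makes up 38% of the stretching of the three forming and breaking bonds in the imaginary mode. C2-Se6 makes up 1% of the stretching of the three forming and breaking bonds in the imaginary mode.

What of the bond that H8 leaves? The optimised structures have an H8-C8 distance of 1.10 Å at the reactant end of the path and an H8-C8 distance of 1.26 Å at the transition state. The forecast of 1.38 Å for H8-C8 came out 0.12 Å too long. On the oxygen side of the transfer, the path shows an H8-O5 distance of 1.36 Å and an H8-O5 distance of 0.97 Å at the product end of the path.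

How far has selenium moved away from C2? The computed geometries give a C2-Se6 distance of 2.11 Å at the reactant end of the path and a C2-Se6 distance of 2.66 Å at the transition state. The forecast of 2.35 Å for C2-Se6 came out 0.31 Å too short.

The next question is how far each bond has come, and where the charge goes. Bond orders are Wiberg bond orders in the IAO basis and charges are IAO charges, at B3LYP-D3(BJ)/def2-SVP. The three drawn bonds stand at an H8-O5 bond order of 0.34 at the transition state, an H8-C8 bond order of 0.56 and a C2-Se6 bond order of 0.33. In the same structure the calculation has a C8-C2 bond order of 1.28 and an Se6-O5 bond order of 1.12. Se6 carries 1.05 e on Se6 at the reactant end of the path and then 0.72 e on Se6 at the transition state. O5 carries -0.84 e on O5 at the reactant end of the path and then -0.70 e on O5 at the transition state.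

H8-O5 has covered 40% of the way to its product bond order, and H8-C8 has covered 42% of the way to its product bond order. C2-Se6 has covered 54% of the way to its product bond order. H8-C8 and H8-O5 are about equally far along at the transition state, and along the path H8-C8 and H8-O5 change together. The three forming and breaking bonds have made 45% of their change in bond order on average at the transition state, with a synchronicity of 0.90 at the transition state. The blind forecast that the transition state would be central holds: this is a central transition state.

That leaves the height of the step. Turning to the energy, what follows is electronic energy at M06-2X/def2-TZVP on geometries from B3LYP-D3(BJ)/def2-SVP in the gas phase wherever nothing else is named, with each barrier counted from the minimum at the reactant end of the path. For the overall step the calculation sets a reaction energy in electronic energy between the minima at the two ends of the path at M06-2X/def2-TZVP//B3LYP-D3(BJ)/def2-SVP in the gas phase that comes to -8.1 kcal/mol. With the saddle point and the minima on both sides kept as optimised at B3LYP-D3(BJ)/def2-SVP, the barrier in electronic energy above the minimum at the reactant end of the path in the gas phase comes to 13.2 kcal/mol at B3LYP-D3(BJ)/def2-SVP, 15.1 kcal/mol at B3LYP/6-31G(d), 15.7 kcal/mol at B3LYP-D3(BJ)/6-31G(d), 21.3 kcal/mol at M06-2X/6-31G(d) and 22.0 kcal/mol at M06-2X/def2-TZVP. The blind forecast of 18.0 kcal/mol for the barrier in electronic energy above the minimum at the reactant end of the path at M06-2X/def2-TZVP//B3LYP-D3(BJ)/def2-SVP in the gas phase came out 4.0 kcal/mol too low.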